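A: The forecaster had the two structures and the bonds that change, along with the level and the medium, and it had no number from the calculation. What it looked at was `C/[CH:6]=[C:3](c1ccccc1)/[CH:8]=[CH:9]\[CH3:4]>>C[CH2:6]/[C:3](c1ccccc1)=[CH:8]\[CH:9]=[CH2:4]`.

B: What can be read off that drawing alone?

A: As drawn, from left to right, this step is a [1,5]-sigmatropic hydrogen shift.

B: Then walk me along the atoms.

A: The chain runs C4, C9, C8, C3, C6. C4 is a methyl carbon that carries H4, C6 bears a methyl group, and C3 bears a phenyl ring. H4-C4 breaks and H4-C6 forms. C4-C9 and C8-C3 each rise to a double bond, while C9-C8 and C3-C6 each drop to a single bond. C4 ends as a terminal methylene, and C6 ends as a saturated carbon in an ethyl group.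

B: What did the forecaster make of the barrier?

A: The forecaster pictured a cyclic transition state with C4 and C6 brought close together. It reasoned that this geometry would be demanding and that substituents would have almost no charge separation to help with. It concluded that the barrier should be set by that cyclic geometry, and it named a figure.

B: And the two bonds to the moving hydrogen?

A: The forecaster reasoned that trading an internal, well-substituted diene for a terminal vinyl group should make the step slightly uphill. It expected the breaking H4-C4 to be stretched a little less as a result than the forming H4-C6, but that reasoning mistakenly reverses the Hammond postulate, by which an uphill step tends to stretch the breaking bond more.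

B: What overall shape did that lead to?

A: The forecaster concluded that a near-symmetric geometry should make the transition state central.

B: On to the calculation. How high is the climb?

A: The setting, unless another is named: electronic energy, ωB97M-V/def2-TZVP//B3LYP-D3(BJ)/def2-SVP, the gas phase, with a barrier measured from the reactant at its lowest located minimum. For this step the calculation arrives at a barrier that comes to 38.7 kcal/mol in electronic energy above the reactant at its lowest located minimum at ωB97M-V/def2-TZVP//B3LYP-D3(BJ)/def2-SVP in the gas phase. The blind forecast of 35.0 kcal/mol for the barrier in electronic energy above the reactant at its lowest located minimum at ωB97M-V/def2-TZVP//B3LYP-D3(BJ)/def2-SVP in the gas phase was 3.7 kcal/mol too low.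

B: What scale do the lengths have?

A: The two ends of the path supply it, with H4-C4 measuring 1.10 Å at the reactant end of the path and H4-C6 measuring 1.10 Å at the product end of the path.

B: And between those ends, at the saddle point?

A: The optimised structure has H4-C6 measuring 1.42 Å at the transition state. The forecast of 1.44 Å for H4-C6 was 0.02 Å too long, which counts as a hit. For the bond that breaks, the same structure has H4-C4 measuring 1.44 Å. The forecast of 1.39 Å for H4-C4 was 0.05 Å too short, which counts as a hit.

B: Lengths aside, what else describes that structure?

A: By bond order is meant the Wiberg bond order in the IAO basis, by charge the IAO charge, at B3LYP-D3(BJ)/def2-SVP. The two bonds to the hydrogen appear as H4-C4 with a bond order of 0.45 at the transition state and H4-C6 with a bond order of 0.47. Along the chain the structure has C4-C9 with a bond order of 1.38 and C9-C8 with a bond order of 1.47. The structure also has C8-C3 with a bond order of 1.40 and C3-C6 with a bond order of 1.32.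

B: How do the bonds to the hydrogen behave over the whole path?

A: Along the path the bonds change in one stage, and along the path H4-C4 and H4-C6 change together.

B: How far have they come at the saddle point?

A: H4-C4 has covered 53% of the way to its product bond order at the transition state, and H4-C6 has covered 49% of the way to its product bond order. The two forming and breaking bonds have made 51% of their change in bond order on average.

B: Which leaves the position of the saddle point.

A: The blind forecast that the transition state would be central holds: the saddle point is central.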